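For the reaction `[O:4]=[CH2:8].C=[C:7](C)[CH:2](C)[NH2:1]>>[H]/[N:1]=[CH:2]\C.C=[C:7](C)[CH2:8][OH:4]`, how high is the barrier and what does the transition state look like?

The forecaster could see the structures, the bonds that change, the level and the medium; it could see no number of the calculation. Partner A is `C=[C:7](C)[CH:2](C)[NH2:1]`, which bears N1, C2, H1 and C7, and partner B is `[CH2:8]=[O:4]`, which bears O4 and C8. In partner A, C7 carries a methyl group and a methylene end, and it is joined to C2. C2 carries a methyl group and the nitrogen N1, and N1 carries two hydrogens, of which H1 is the one that moves. Partner B offers the double bond C8-O4. As drawn, C8-C7 and O4-H1 form, C7-C2 and H1-N1 break, C2-N1 rises to a double bond and C8-O4 drops to a single bond. The methylene end on C7 stays doubly bonded on both sides of the arrow. The reacting atoms O4, C8, C7, C2, N1 and H1 form a ring of six atoms at the transition state.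

The forecaster pictured C7 as a migrating carbon bonded briefly to both C2 and C8. It judged such a bridging carbon to be poorly stabilized. It reasoned that breaking a carbon-carbon bond and a nitrogen-hydrogen bond in one step would be only partly repaid by the new bonds and the imine. It expected a barrier well above that of ordinary ene processes. The forecaster judged the exchange of carbonyl and amine for imine and alcohol to be close to neutral. It concluded that the transition state should sit near the middle of the path. The new C8-C7 bond should still be stretched beyond a full bond, and H1-N1 should already be stretched with the proton shared between nitrogen and oxygen.

Now the energy. Unless something else is named, an energy here is an electronic energy at M06-2X/def2-TZVP on geometries from B3LYP-D3(BJ)/def2-SVP in the gas phase, and a barrier is counted from the separated molecules. On the geometries optimised at B3LYP-D3(BJ)/def2-SVP, the saddle point's and those of the minima on both sides, the barrier in electronic energy above the separated molecules in the gas phase comes to 39.2 kcal/mol at B3LYP-D3(BJ)/def2-SVP, 51.0 kcal/mol at ωB97M-V/def2-TZVP and 48.8 kcal/mol at M06-2X/def2-TZVP. The blind forecast of 48.0 kcal/mol for the barrier in electronic energy above the separated molecules at M06-2X/def2-TZVP//B3LYP-D3(BJ)/def2-SVP in the gas phase was 0.8 kcal/mol too low, which counts as a hit.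

Reshaping the partners for the saddle point has a price, and the electronic distortion energy of partner B at B3LYP-D3(BJ)/def2-SVP in the gas phase, 18.7 kcal/mol, is smaller than that of partner A, 55.5 kcal/mol. Against this stands an electronic interaction energy of -34.9 kcal/mol between the two distorted partners at the transition state at B3LYP-D3(BJ)/def2-SVP in the gas phase.

The optimised saddle point has a single imaginary frequency of 660i cm-1. Between the two partners, the product end has a C8-C7 distance of 1.52 Å at the product end of the path, and the saddle point has a C8-C7 distance of 1.82 Å at the transition state. The forecast of 2.10 Å for C8-C7 was 0.28 Å too long.

Turning to the nitrogen end of the ring, the reactant end has an H1-N1 distance of 1.02 Å at the reactant end of the path, and the saddle point has an H1-N1 distance of 1.08 Å at the transition state. The forecast of 1.30 Å for H1-N1 was 0.22 Å too long.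

The oxygen end of the ring has an O4-H1 distance of 1.50 Å, and the product end has an O4-H1 distance of 0.98 Å at the product end of the path. Inside partner A, the reactant end has a C7-C2 distance of 1.53 Å at the reactant end of the path, and the saddle point has a C7-C2 distance of 2.00 Å at the transition state.

The electrons come next. Bond orders are Wiberg bond orders in the IAO basis and charges are IAO charges, at B3LYP-D3(BJ)/def2-SVP. On the nitrogen, the reactant end has N1 with a charge of -0.56 e at the reactant end of the path, and the saddle point has N1 with a charge of -0.43 e at the transition state. On the oxygen, the reactant end has O4 with a charge of -0.36 e at the reactant end of the path, and the saddle point has O4 with a charge of -0.54 e at the transition state.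

The two bonds that stay bonds on both sides of the arrow show a bond order of 1.35 for C2-N1 and a bond order of 1.36 for C8-O4. In the imaginary mode, O4-H1 makes up 39% of the stretching of the four forming and breaking bonds in the imaginary mode, and C7-C2 makes up 28% of the stretching of the four forming and breaking bonds in the imaginary mode. Along the path C8-C7 changes before O4-H1, and along the path C8-C7 changes before H1-N1.

How far has each bond come at the saddle point? C8-C7 stands at 62% of its change in bond order at the transition state, and C7-C2 stands at 51% of its change in bond order. O4-H1 stands at 23% of its change in bond order, and H1-N1 stands at 26% of its change in bond order. On average the four forming and breaking bonds stand at 40% of their change in bond order. The structure has a synchronicity of 0.74 at the transition state. The blind forecast that the transition state would be central holds: the transition state is central.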